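What exactly changes between these two molecules, and at which atoms?

Let us read it off the drawing: `C[C:9]([CH-:4][N+:8](c1cccnc1)=[CH2:6])=[C:1](C)[CH3:2]>>C/[C:9](=[CH:4]/[N:8](c1cccnc1)[CH3:6])[C:1](C)=[CH2:2]`. On the left, C2 is a methyl carbon on C1, and C1 carries a second methyl group. C9, the neighbour of C1, has a methyl group of its own. C6 is a methylene end on N8, and N8 carries the pyridine ring, joined through a ring carbon meta to the ring nitrogen. The step drawn here, read from left to right, is a [1,6] shift of hydrogen from a methyl group, cis to the dipole on the far carbon of the vinyl group, to the methylene end of a vinyl azomethine ylide, giving an N-methyl-1-aminodiene.

Now the charges as drawn. On the left, N8 bears a formal positive charge and C4, the carbon bonded to it, a formal negative charge, and the molecule as a whole is neutral. On the right, the product is drawn with no formal charges at all. The one atom that changes partner is the hydrogen H2: H2-C2 breaks and H2-C6 forms, in the same step. C2, a methyl carbon on the left, is a methylene end on the right. C6, a methylene end on the left, is a methyl carbon on N8 on the right. Among the heavy atoms, C2-C1 rises to a double bond and C9-C4 rises to a double bond. C1-C9 drops to a single bond, and N8-C6 drops to a single bond. The carbons C2, C1, C9 and C4 make up the diene of the product, and N8 stands on its end at C4.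

The class is one in which one molecule becomes another; the level is B3LYP-D3(BJ)/def2-SVP in the gas phase, for geometries and harmonic frequencies too; a reaction energy here is the product side's energy less the reactant side's, taken between the reactant and the product, each at its lowest located minimum; 298.15 K, every species an ideal gas at 1 atm; the entropy term means minus the temperature times the entropy of the product side less that of the reactant side, so lost entropy shows as a plus. This step's reaction energy is -28.3 kcal/mol in electronic energy and -27.0 kcal/mol in free energy: a correction of +1.3 kcal/mol. As many molecules come out as went in, so free motion is neither won nor lost to speak of: the entropy term alone comes to +0.1 kcal/mol; the remaining +1.2 kcal/mol of the correction comes from zero-point energy and thermal enthalpy. Leaving the class aside and counting all 17,607 computed steps in which one molecule becomes another, none larger than 26 non-hydrogen atoms, the corrections have +0.1 kcal/mol as their median, and four in five of them lie from -1.6 kcal/mol to +3.1 kcal/mol; for a step whose class is not counted, that gives the rule by the count of molecules: the electronic reaction energy as it stands, margin 3.0 kcal/mol. Among 127 counted steps of this class the median correction is +1.4 kcal/mol; +0.3 kcal/mol to +2.5 kcal/mol holds four in five; the step told here stands inside that range. For a further step of the class: add 1.4 kcal/mol to its electronic reaction energy to obtain the one in free energy; margin 1.1 kcal/mol, which is that range's greatest distance from the median and holds at least four in five of the counted corrections; such a margin covers the correction alone and says nothing of how accurate either reaction energy is; 1.1 kcal/mol on a median correction of 1.4 kcal/mol: more than half: what the class adds for a further step is the direction of the correction more than a number. This step by the count of molecules: -28.3 kcal/mol unchanged, against -27.0 kcal/mol from the calculation, a gap of 1.3 kcal/mol, inside the count's margin of 3.0 kcal/mol. The class's rule yields -28.3 kcal/mol plus 1.4 kcal/mol, that is -26.9 kcal/mol, and leaves 0.1 kcal/mol to the computed -27.0 kcal/mol: inside the class's margin of 1.1 kcal/mol; the nearer estimate is the class's.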